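`Clc1ccc([C:5]#[N+:2][S-:3])cc1.c1coc([C:7]#[CH:6])n1>>Clc1ccc(-[c:5]2[n:2][s:3][c:7](-c3ncco3)[cH:6]2)cc1`

`COC(=O)C[C:5]#[N+:2][S-:3].c1coc([C:7]#[CH:6])n1>>COC(=O)C[c:5]1[n:2][s:3][c:7](-c2ncco2)[cH:6]1`

Read from left to right, both reactions drawn here are of one class: each is a 1,3-dipolar cycloaddition of a nitrile sulfide to an alkyne.

The single change between the two structures is the group on C5: a 4-chlorophenyl group in the 4-chlorophenyl member and a (methoxycarbonyl)methyl group in the (methoxycarbonyl)methyl member. The 4-chlorophenyl group is a benzene ring with a chlorine atom para to its point of attachment. The (methoxycarbonyl)methyl group is a methylene carbon that bears a methyl ester group. The rest of the nitrile sulfide is the same in both members: C5 is triple-bonded to N2, and N2 is bonded to S3, with a formal positive charge on N2 and a formal negative charge on S3. The alkyne is also the same molecule in both: its terminal carbon C6 carries a hydrogen atom, and C7 carries an oxazole ring through the ring carbon between oxygen and nitrogen. In both members C5-C6 forms and S3-C7 forms, and no bond breaks. The C5-N2 and C6-C7 triple bonds of the reactants stand as ring bonds in the products. The varied group sits directly on C5, an atom that gains a bond. Each product is an isothiazole, a five-membered ring in which sulfur and nitrogen are bonded to each other. Its ring atoms run C5, N2, S3, C7 and C6. In each product the varied group stands on C5, the oxazole ring on C7 and the hydrogen atom on C6.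

One set of geometries, from B3LYP-D3(BJ)/def2-SVP, serves both levels; electronic energy and the gas phase apply to every barrier here; for either member a barrier is the height above the separated molecules; no lower barrier is named where the two lie within 1.0 kcal/mol. The barriers at B3LYP-D3(BJ)/def2-SVP are 5.0 kcal/mol for the 4-chlorophenyl member and 2.9 kcal/mol for the (methoxycarbonyl)methyl member, a gap of 2.1 kcal/mol with the (methoxycarbonyl)methyl member as the lower. At ωB97M-V/def2-TZVP the calculation gives 8.8 kcal/mol for the 4-chlorophenyl member and 8.3 kcal/mol for the (methoxycarbonyl)methyl member; with 0.5 kcal/mol between the two, the barriers are too close to call. With the change of level the 4-chlorophenyl member's barrier moves by +3.8 kcal/mol and the (methoxycarbonyl)methyl member's by +5.4 kcal/mol; the gap between the two, counted as the (methoxycarbonyl)methyl member's barrier less the 4-chlorophenyl member's, changes from -2.1 kcal/mol to -0.5 kcal/mol, by 1.6 kcal/mol. Across 383 counted pairs of 291 reactions in this class, by size, the median move is 3.8 kcal/mol for a barrier and 0.3 kcal/mol for a gap, and eight gaps of ten move by 0.7 kcal/mol or less; the order that is called at B3LYP-D3(BJ)/def2-SVP, in 134 pairs, stands at ωB97M-V/def2-TZVP in 111, is turned round in none and is too close to call in 23; the class's count takes in this pair too. Where a further pair of the class comes in, take the gap at B3LYP-D3(BJ)/def2-SVP as the estimate of the gap at ωB97M-V/def2-TZVP, usually to within 0.7 kcal/mol; a single barrier is another matter: its median move, 3.8 kcal/mol, is at least twice the gap's, 0.3 kcal/mol; what is counted is what the change of level does to a pair's gap, not the error of either level. The gap of this pair moves by 1.6 kcal/mol, which lies beyond the 0.7 kcal/mol that covers eight cases of ten; the pair's order, called at B3LYP-D3(BJ)/def2-SVP, comes too close to call at ωB97M-V/def2-TZVP.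

How often such an estimate holds was counted on some computed cases of the class; for further cases it may hold less often.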